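Let us begin with what the forecaster could see and what it could not. It saw the two structures, the bonds that change, the level, the medium and the question asked of it. It saw no number of the calculation. We write the step on the board as it stands: `C[N+:1](=[CH2:4])[N-:2]C(=O)C(F)(F)F.CNC(=O)[CH:5]=[CH2:7]>>CNC(=O)[C@H:5]1[CH2:4][N:1](C)[N:2](C(=O)C(F)(F)F)[CH2:7]1`.

The step drawn here, read from left to right, is a 1,3-dipolar cycloaddition of an azomethine imine to an alkene. Partner A is `[CH2:4]=[N+:1](C)[N-:2]C(=O)C(F)(F)F`, which bears N1, N2 and C4, and partner B is `[CH2:7]=[CH:5]C(=O)NC`, which bears C5 and C7.

Let us read the drawing atom by atom. In partner A the methylene carbon C4 is doubly bonded to N1. N1 carries a methyl group and a formal positive charge, while N2 carries the formal negative charge and the trifluoroacetyl group. In partner B the double bond joins C5, which bears the methylcarbamoyl group, to the terminal methylene carbon C7. Two bonds form: C4-C5 and N2-C7. C4-N1 drops to a single bond, and C5-C7 drops to a single bond. The product is drawn with a five-membered ring, which runs through C5, C4, N1, N2 and C7.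

Now the forecaster's reasoning. It reasoned that the trifluoroacetyl group would draw the lone pair of N2 into its carbonyl. That should leave N2 a weaker nucleophile, and the bond to C7 should lag. The forecaster mistakenly pictured C4 as the carbon with the most reactive, carbanion-like density, though in an azomethine imine that carbon is the electrophilic end and the terminal nitrogen is the nucleophilic one. It expected C4-C5 to be the shorter bond at the saddle point, and it expected N2-C7 to be noticeably longer. The forecaster reasoned that a stabilised dipole with electron-withdrawing groups would meet a moderately activated alkene, and it guessed its barrier from that pairing. The forecaster thought the transition state would be early, since both forming bonds should remain long and the two partners should be only partly pyramidalised.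

Now the board fills with the calculation. The structure we look at is exo, with the carbonyl group of partner B turned s-trans to the C5-C7 double bond, and it carries a single imaginary frequency of 332i cm-1. As for the course of the step, the path has a single stage.

What do the two new contacts look like at the saddle point? The optimised structure has C4-C5 at 2.26 Å at the transition state. The forecast of 2.22 Å for C4-C5 proved 0.04 Å too short, which counts as a hit. For the other new bond the calculation gives N2-C7 at 2.19 Å. The forecast of 2.48 Å for N2-C7 proved 0.29 Å too long. In the closed ring we find C4-C5 at 1.57 Å at the product end of the path and N2-C7 at 1.47 Å. In the motion across the saddle point, C4-C5 makes up 69% of the stretching of the two forming bonds in the imaginary mode, and N2-C7 makes up 31% of the stretching of the two forming bonds in the imaginary mode.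

How far has the bonding come at that point? For the bonding, charges are IAO charges and bond orders are Wiberg bond orders in the IAO basis, at B3LYP-D3(BJ)/def2-SVP. The bond order of C4-C5 at the transition state, 0.34, and that of N2-C7, 0.31, are about the same. The two bonds drawn double in the reactants stand at a bond order of 1.42 for C4-N1 at the transition state and a bond order of 1.52 for C5-C7. C4-C5 has made 34% of its change in bond order, and N2-C7 has made 32% of its change in bond order. The two forming bonds have made 33% of their change in bond order on average. The blind forecast that the transition state would be early holds: the saddle point is early.

We can also set the alkene carbons side by side along the path. For C5 we write a charge of -0.18 e on C5 at the reactant end of the path beside a charge of -0.23 e on C5 at the transition state. For C7 we write a charge of -0.27 e on C7 at the reactant end of the path beside a charge of -0.21 e on C7 at the transition state. The two molecules as wholes carry a net charge of 0.01 e on partner A at the transition state and a net charge of -0.01 e on partner B at the transition state.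

Now to the energies. Here the level is ωB97M-V/def2-TZVP//B3LYP-D3(BJ)/def2-SVP in the gas phase, energies are told in electronic energy and a barrier is measured from the separated molecules, save where something else is named. Which frontier orbitals face each other? Partner A has the HOMO of partner A at -6.8 eV at B3LYP-D3(BJ)/def2-SVP and the LUMO of partner A at -2.4 eV at B3LYP-D3(BJ)/def2-SVP. Partner B has the HOMO of partner B at -6.9 eV at B3LYP-D3(BJ)/def2-SVP and the LUMO of partner B at -1.1 eV at B3LYP-D3(BJ)/def2-SVP. Pairing them across the board, the gap from the HOMO of partner B to the LUMO of partner A at B3LYP-D3(BJ)/def2-SVP, 4.5 eV, is smaller than the gap from the HOMO of partner A to the LUMO of partner B at B3LYP-D3(BJ)/def2-SVP, 5.7 eV.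

Across the whole step the calculation has a reaction energy of -46.6 kcal/mol in electronic energy between the separate, relaxed molecules of the two sides at ωB97M-V/def2-TZVP//B3LYP-D3(BJ)/def2-SVP in the gas phase. What does the saddle point cost each partner, and what comes back? The electronic distortion energy of partner B at B3LYP-D3(BJ)/def2-SVP in the gas phase, 7.9 kcal/mol, is smaller than that of partner A, 15.1 kcal/mol. Against that stands an electronic interaction energy of -20.8 kcal/mol between the two distorted partners at the transition state at B3LYP-D3(BJ)/def2-SVP in the gas phase. The 15.1 kcal/mol of electronic energy to distort partner A, the 7.9 kcal/mol of electronic energy to distort partner B and the electronic interaction energy of -20.8 kcal/mol between them add up to the barrier of 2.2 kcal/mol in electronic energy above the separated molecules at B3LYP-D3(BJ)/def2-SVP in the gas phase. The climb we set out to estimate comes out as an 8.5 kcal/mol barrier in electronic energy above the separated molecules at ωB97M-V/def2-TZVP//B3LYP-D3(BJ)/def2-SVP in the gas phase. The blind forecast of 14.0 kcal/mol for the barrier in electronic energy above the separated molecules at ωB97M-V/def2-TZVP//B3LYP-D3(BJ)/def2-SVP in the gas phase proved 5.5 kcal/mol too high.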